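`C[CH2:1][C:9](=O)[CH:7](C)[CH:8]=O`

One carbon, C7, lies between two carbonyl groups in the keto aldehyde `C[CH2:1][C:9](=O)[CH:7](C)[CH:8]=O`. C9 is the ketone carbon and C8 the aldehyde carbon, which bears one hydrogen. C7 bears a methyl group and one hydrogen. C9 also carries an ethyl group, joined through its methylene carbon C1. The reaction as drawn is `C[CH2:1][C:9](=O)[CH:7](C)[CH:8]=O>>C[CH:7]=[C:9]=O.C[CH2:1][CH:8]=O`. Steps of two public data sets, computed anew, with the same pattern of forming, breaking and order-changing bonds between the same elements make up its class. Six carbons split into two molecules of three carbons each. The four reacting atoms are all carbon: C1, C9, C7 and C8. In the same step C1-C9 breaks, which takes the ethyl group off the ketone carbon. C7-C8 breaks as well, which takes the aldehyde carbon off C7. C1-C8 forms as the one new single bond, and C7-C9 rises to a double bond. No hydrogen moves from one atom to another, and both oxygens stay on the carbons that carry them in the drawing. The methyl group on C7 and the methyl end of the ethyl group stay where they are drawn. At the saddle point C1, C9, C7 and C8 form a ring of four atoms. One product is methylketene, `C[CH:7]=[C:9]=O`, in which C9 now has a double bond to its oxygen and a double bond to C7, while C7 keeps its methyl group and hydrogen. The other is propanal, `C[CH2:1][CH:8]=O`, in which C8 now bears the ethyl group through C1, beside its oxygen and its hydrogen. The geometries come from B3LYP-D3(BJ)/def2-SVP; the barriers, electronic energies in the gas phase, count from the minimum at the reactant end of the path. At M06-2X/def2-TZVP this step's barrier is 83.2 kcal/mol, at ωB97M-V/def2-TZVP 83.7 kcal/mol: a move by +0.5 kcal/mol. The 413 steps of its class computed alike show +0.6 kcal/mol in the median for that change, eight of ten between -0.9 kcal/mol and +1.7 kcal/mol: this step lies inside that span. Add the class's median to a barrier at M06-2X/def2-TZVP: in eight of ten or more of these steps the sum lay within 1.5 kcal/mol of the barrier at ωB97M-V/def2-TZVP; on a next step of the class allow for as much. For this step too the sum came within the allowance: 83.8 kcal/mol, 0.1 kcal/mol from its barrier at ωB97M-V/def2-TZVP; with nothing added the two barriers lie 0.5 kcal/mol apart; this step is itself among the 413 steps counted.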